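On seeing `[CH3:3][O:1][CH:9](C)[N:2](C)C`, the forecaster thought of a methyl group handed from oxygen to nitrogen inside a small ring. The drawn structures set the frame for that thought. In the reactant, C9 bears both the dimethylamino nitrogen N2 and the methoxy oxygen O1, and the methyl carbon C3 is bonded to O1. The products are `C[CH:9]=[O:1]` and `C[N:2](C)[CH3:3]`. Between these two pictures C3-N2 forms, C3-O1 breaks and C9-N2 breaks, and the four atoms C9, O1, C3 and N2 make up a ring of four at the transition state.

The forecaster reasoned that a methyl group transferred within four atoms could not reach the linear arrangement that a substitution at carbon would favour. It reasoned that nitrogen would have to approach C3 at a sharp angle. The forecaster judged the dimethylamino group to be a poor leaving group, and it expected no help for separated charge without a surrounding medium. Against these costs, the forecaster pictured the emerging carbonyl group and the nitrogen lone pair as driving forces. From this balance the barrier guessed was a demanding one.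

On geometry, the forecaster thought that the methyl group would be bound only weakly to nitrogen at the transition state, so that C3-N2 should be long there. It expected C9-N2 to be clearly stretched as C9 would flatten toward the aldehyde. The forecaster argued that bond making and bond breaking should balance within the ring and that the reaction energy should be small, so that the transition state should be central.

The saddle point and the energies are the RGD1 data set's: electronic energies at B3LYP-D3/TZVP in the gas phase, each side as the set optimised it, each molecule on its own. The set assigned the saddle point to this reaction with a trained classifier and reports no path followed from it at a DFT level. Bond orders (Wiberg, IAO basis) and IAO charges are ours, at B3LYP-D3(BJ)/def2-SVP on the set's geometries.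

The geometry of the saddle point comes before the energies. The calculation gives C3-N2 at 2.08 Å and C3-O1 at 2.09 Å and C9-N2 at 1.51 Å at the transition state. The bond orders describe the same picture from another side: around the migrating methyl carbon the calculation gives a bond order of 0.44 for C3-N2 and a bond order of 0.44 for C3-O1. At the acetal carbon it gives a bond order of 0.89 for C9-N2 and a bond order of 1.12 for C9-O1. Expressed as shares of each bond's change between reactant and products, C3-N2 has made 43% of its change in bond order, and C3-O1 has made 55% of its change in bond order. For the third bond, C9-N2 has made 12% of its change in bond order. Set against the two bonds at the methyl carbon, at the transition state, C9-N2 is less advanced than C3-N2, and at the transition state, C3-O1 is further along than C9-N2. Over the whole ring, the three forming and breaking bonds have made 37% of their change in bond order on average at the transition state. The charges at the two ends of the breaking carbon-oxygen bond are C3 with a charge of -0.24 e and O1 with a charge of -0.61 e.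

The energies come next. For the forward direction the calculation gives a 65.6 kcal/mol barrier above the reactant. Between the two sides it gives a reaction energy that comes to 4.9 kcal/mol. For the back reaction it gives a reverse barrier above the separate products that comes to 60.7 kcal/mol.

The verdicts can be taken item by item. On the forming bond: the blind forecast of 2.10 Å for C3-N2 at the transition state is 0.02 Å longer than the calculated value and counts as a hit. On the bond at the acetal carbon: the forecast of 1.95 Å for C9-N2 is 0.44 Å longer than the calculated value. On the height of the saddle point: the blind forecast of 48.0 kcal/mol for the barrier lies 17.6 kcal/mol under the calculated value. On its position: the blind forecast that the transition state would be central does not hold: the transition state is early.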